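`[H]/N=[C:2](\[N:3]=[C:4]=O)[NH:1]N`

Two bonds carry this rearrangement: N1-C4 forms and N1-C2 breaks. In the starting material `[H]/N=[C:2](\[N:3]=[C:4]=O)[NH:1]N` the hydrazinyl nitrogen N1 is attached to C2, the carbon that also bears an imine nitrogen and N3; N3 in turn belongs to an isocyanate group whose carbon is C4. In `N=[C:2]=[N:3][C:4](=O)[NH:1]N` the same N1 is attached to C4, which keeps its oxygen as a carbonyl group. The drawn structures show what happens to the two bonds in between. N3-C4 drops to a single bond. C2-N3 rises to a double bond, and C2 ends as the middle atom of a carbodiimide unit. The whole change is written `[H]/N=[C:2](\[N:3]=[C:4]=O)[NH:1]N>>N=[C:2]=[N:3][C:4](=O)[NH:1]N`.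

N1 thus moves from one end of the chain C2, N3, C4 to the other, within one molecule. At the saddle point the reacting atoms N1, C2, N3 and C4 form a ring of four atoms. The geometries, that of the saddle point and those of the minima on both sides, were optimised at B3LYP-D3(BJ)/def2-SVP in the gas phase; each of the other levels discussed below enters as a single point on these geometries.

What remains open is a matter of energy. How high does the saddle point stand above the reactant minimum? How far does that height move when the level is changed while the geometries are kept? Does each of the three other levels move it the same way? The convention must be fixed beforehand: barriers are counted from the minimum at the reactant end of the path; unless something else is named they are given in electronic energy, in the gas phase, at B3LYP-D3(BJ)/def2-SVP.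

The shifts are taken up one level after another, beginning with the level that shares the basis set of the optimisation. For that level, in electronic energy in the gas phase, the change from B3LYP-D3(BJ)/def2-SVP to B3LYP/def2-SVP//B3LYP-D3(BJ)/def2-SVP moves the barrier, counted from the minimum at the reactant end of the path, by 0.1 kcal/mol, which counts as about the same. Next comes a level with another functional and another basis set: in electronic energy in the gas phase, the change from B3LYP-D3(BJ)/def2-SVP to M06-2X/def2-TZVP//B3LYP-D3(BJ)/def2-SVP moves the barrier, counted from the minimum at the reactant end of the path, by 0.8 kcal/mol, which counts as about the same. For the third level, in electronic energy in the gas phase, the change from B3LYP-D3(BJ)/def2-SVP to ωB97M-V/def2-TZVP//B3LYP-D3(BJ)/def2-SVP lowers the barrier, counted from the minimum at the reactant end of the path, by 2.8 kcal/mol.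

What this case shows is limited to one saddle point and these four levels, and it offers no ground for ranking them. With that limit stated, the absolute values can be set beside the shifts in the same order: on the geometries optimised at B3LYP-D3(BJ)/def2-SVP, the saddle point's and those of the minima on both sides, the barrier in electronic energy above the minimum at the reactant end of the path in the gas phase comes to 36.3 kcal/mol at B3LYP-D3(BJ)/def2-SVP, 36.3 kcal/mol at B3LYP/def2-SVP, 35.5 kcal/mol at M06-2X/def2-TZVP and 33.5 kcal/mol at ωB97M-V/def2-TZVP.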